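Bonds to make and break, by label, in this step: `C/[N+:2]([CH2-:5])=[CH:3]/[C:9](C)=O.C[CH:1]=[CH2:6]>>C[N:2]1[CH2:5][CH2:6][C@H:1](C)[C@H:3]1[C:9](C)=O`. The step drawn here, read from left to right, is a 1,3-dipolar cycloaddition of an azomethine ylide to an alkene. Two bonds form, C3-C1 and C5-C6, and C1-C6 drops to a single bond. As drawn, nothing breaks. The ylide is a three-atom chain running C5, N2, C3. C5 is a methylene end carrying the formal minus. N2 carries the formal plus, a methyl group and a double bond to C3. C3 has one hydrogen and an acetyl group, attached through its carbonyl carbon C9. The alkene is propene: C1 bears a methyl group and one hydrogen, and C6 is its methylene end. The product is a neutral five-membered ring of N2, C3, C1, C6 and C5, with no formal charges anywhere. N2 is now an amine nitrogen with three single bonds. C1 and C3, neighbours in the ring, are the two stereocentres of the product, each bearing one hydrogen. The structures are the gas-phase ones throughout, and a solvent model is laid on them in single-point calculations; a barrier is counted from the separated molecules; the level is B3LYP-D3(BJ)/def2-SVP throughout, and the kind of energy is electronic. This step's barrier is 2.7 kcal/mol in the gas phase and 5.0 kcal/mol in a conductor-like polarizable continuum model of acetonitrile; that makes a shift of +2.3 kcal/mol. In the class as counted, 112 steps, the shifts centre on a median of +2.4 kcal/mol, with eight of ten inside +1.7 kcal/mol to +3.5 kcal/mol; this step, itself counted, lies within that span. Should a further step of the class come up, the barrier in the conductor-like model of acetonitrile is estimated as the one in the gas phase plus 2.4 kcal/mol; the margin that goes with the estimate is 1.1 kcal/mol (so far does the span reach from its median); the margin is as wide as the shift scatters in the class and says nothing of a model's accuracy. Carried out on this step, the rule gives 2.7 kcal/mol plus 2.4 kcal/mol, that is 5.1 kcal/mol, and the calculation in the conductor-like model of acetonitrile has 5.0 kcal/mol, and that leaves 0.1 kcal/mol, inside the margin; had nothing been added, 2.3 kcal/mol would lie between the two.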